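`C[SiH2:8][CH2:1][C@H:3](c1cccc(C#N)c1)[F:9]`

Which groups stand at the reacting atoms? C3 carries a fluorine, F9, and a benzene ring with a cyano group meta to C3. C1 is a methylene group joined to C3 and to Si8, and Si8 bears a methyl group and two hydrogens. The reaction as drawn is `C[SiH2:8][CH2:1][C@H:3](c1cccc(C#N)c1)[F:9]>>C[SiH2:8][F:9].N#Cc1cccc([CH:3]=[CH2:1])c1`.

Which bonds change? The Si8-F9 bond forms, while the Si8-C1 and C3-F9 bonds break, and C1-C3 rises to a double bond. The step drawn here, read from left to right, is a four-centre beta-elimination of a 2-substituted ethylsilane.

What might one foresee from these structures? The forecaster pictured fluorine passing from carbon to silicon, with positive charge building on C3. It reasoned that the silicon on C1 and the aryl ring on C3 should help carry that charge. The forecaster judged that the separated charge of a four-centre arrangement would still set the height of the barrier. For the balance of the step, the forecaster reasoned that a very strong silicon-fluorine bond and a conjugated double bond would be gained against a carbon-fluorine and a silicon-carbon bond lost. It expected that balance to favour the products.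

How high is the barrier in the calculation? What follows is electronic energy at ωB97M-V/def2-TZVP on geometries from B3LYP-D3(BJ)/def2-SVP in the gas phase, with each barrier counted from the reactant at its lowest located minimum, wherever nothing else is named. The step faces a barrier of 32.1 kcal/mol above the reactant at its lowest located minimum, in electronic energy at ωB97M-V/def2-TZVP//B3LYP-D3(BJ)/def2-SVP in the gas phase. The blind forecast of 36.0 kcal/mol for the barrier in electronic energy above the reactant at its lowest located minimum at ωB97M-V/def2-TZVP//B3LYP-D3(BJ)/def2-SVP in the gas phase proved 3.9 kcal/mol too high.

What happens to that figure as the kind of energy changes? Zero-point energy is the vibrational energy that a molecule keeps even in its lowest state. With it, the step has a barrier of 30.5 kcal/mol above the reactant at its lowest located minimum, in electronic energy with zero-point energy at ωB97M-V/def2-TZVP//B3LYP-D3(BJ)/def2-SVP in the gas phase. At the level of the geometries, going from electronic energy to electronic energy with zero-point energy at B3LYP-D3(BJ)/def2-SVP in the gas phase lowers the barrier, counted from the reactant at its lowest located minimum, by 1.6 kcal/mol. Enthalpy comes next, with a barrier of 30.5 kcal/mol above the reactant at its lowest located minimum, in enthalpy at ωB97M-V/def2-TZVP//B3LYP-D3(BJ)/def2-SVP in the gas phase. The corresponding step at the level of the geometries is this: going from electronic energy to enthalpy at B3LYP-D3(BJ)/def2-SVP in the gas phase lowers the barrier, counted from the reactant at its lowest located minimum, by 1.6 kcal/mol. Free energy then brings a barrier of 30.6 kcal/mol above the reactant at its lowest located minimum, in free energy (harmonic, 1 atm) at ωB97M-V/def2-TZVP//B3LYP-D3(BJ)/def2-SVP in the gas phase. In the same way, going from electronic energy to free energy (harmonic, 1 atm) at B3LYP-D3(BJ)/def2-SVP in the gas phase lowers the barrier, counted from the reactant at its lowest located minimum, by 1.5 kcal/mol. The treatment of low modes gives a barrier of 30.5 kcal/mol above the reactant at its lowest located minimum, in free energy (low modes after Grimme, 1 atm) at ωB97M-V/def2-TZVP//B3LYP-D3(BJ)/def2-SVP in the gas phase. Its counterpart at the level of the geometries is clear too: going from electronic energy to free energy (low modes after Grimme, 1 atm) at B3LYP-D3(BJ)/def2-SVP in the gas phase lowers the barrier, counted from the reactant at its lowest located minimum, by 1.6 kcal/mol. The other standard state gives a barrier of 30.6 kcal/mol above the reactant at its lowest located minimum, in free energy (harmonic, 1 M) at ωB97M-V/def2-TZVP//B3LYP-D3(BJ)/def2-SVP in the gas phase. With the low modes treated, that standard state gives a barrier of 30.5 kcal/mol above the reactant at its lowest located minimum, in free energy (low modes after Grimme, 1 M) at ωB97M-V/def2-TZVP//B3LYP-D3(BJ)/def2-SVP in the gas phase.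

And the level of theory, on unchanged geometries? On the geometries optimised at B3LYP-D3(BJ)/def2-SVP, the saddle point's and those of the minima on both sides, the barrier in electronic energy above the reactant at its lowest located minimum in the gas phase comes to 33.7 kcal/mol at B3LYP-D3(BJ)/def2-SVP, 32.4 kcal/mol at B3LYP-D3(BJ)/6-31G(d), 38.7 kcal/mol at M06-2X/6-311+G(d,p), 36.3 kcal/mol at ωB97X-D/6-311+G(d,p) and 32.1 kcal/mol at ωB97M-V/def2-TZVP. Each of three levels can then be set against the level of the geometries. With B3LYP-D3(BJ)/def2-SVP as the reference, B3LYP-D3(BJ)/6-31G(d)//B3LYP-D3(BJ)/def2-SVP gives a barrier, counted from the reactant at its lowest located minimum, that is 1.3 kcal/mol lower, in electronic energy in the gas phase. Next, with B3LYP-D3(BJ)/def2-SVP as the reference, M06-2X/6-311+G(d,p)//B3LYP-D3(BJ)/def2-SVP gives a barrier, counted from the reactant at its lowest located minimum, that is 5.0 kcal/mol higher, in electronic energy in the gas phase. Finally, with B3LYP-D3(BJ)/def2-SVP as the reference, ωB97X-D/6-311+G(d,p)//B3LYP-D3(BJ)/def2-SVP gives a barrier, counted from the reactant at its lowest located minimum, that is 2.6 kcal/mol higher, in electronic energy in the gas phase.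

Where does the step lead? The path ends with a reaction energy that comes to -21.3 kcal/mol between the minima at the two ends of the path, in electronic energy at ωB97M-V/def2-TZVP//B3LYP-D3(BJ)/def2-SVP in the gas phase. Its geometry level gives a reaction energy that comes to -18.7 kcal/mol between the minima at the two ends of the path, in electronic energy at B3LYP-D3(BJ)/def2-SVP in the gas phase. The step also has a reaction energy that comes to -16.3 kcal/mol between the separate, relaxed molecules of the two sides, in electronic energy at ωB97M-V/def2-TZVP//B3LYP-D3(BJ)/def2-SVP in the gas phase. The blind forecast of -12.0 kcal/mol for the reaction energy in electronic energy between the separate, relaxed molecules of the two sides at ωB97M-V/def2-TZVP//B3LYP-D3(BJ)/def2-SVP in the gas phase proved 4.3 kcal/mol too high.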